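Take nothing on trust, not even the arrow. At the reactant end of the path stand two molecules, and every bond is as the left side draws it: `C1C[N+:3]([O-:1])=[CH:4]C1.N#CC[N:7]=[CH2:6]>>N#CC[N:7]1[O:1][N:3]2CCC[C@H:4]2[CH2:6]1`. As drawn, from left to right, this step is a 1,3-dipolar cycloaddition of a nitrone to an imine. This way round is computed here as a rival to the other one; whether partners of these two kinds take it in an experiment is not said here.

Read the left side atom by atom. The first molecule is a five-membered ring with three methylene groups in it. Within that ring, N3 carries the positive formal charge and is double-bonded to C4, which bears one hydrogen. O1 hangs on N3 alone and carries the negative formal charge. In the second molecule, C6 is a methylene end, double-bonded to N7, and N7 bears the cyanomethyl group. The cyano group appears unchanged on both sides of the arrow.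

Now the right side. There O1 is bonded to N7, and C4 is bonded to C6. Two bonds form, C4-C6 and O1-N7. C4-N3 drops to a single bond, and C6-N7 drops to a single bond. N3 keeps O1 and C4 as neighbours, and both formal charges are gone from the drawing. C4 is drawn as a stereocentre. The product as drawn holds two fused five-membered rings.

Energies need a reference point: the level is B3LYP-D3(BJ)/def2-SVP in the gas phase and the energies are given in electronic energy, unless something else is named; a barrier is counted from the complex of the two partners. Bonding needs a definition as well: bond orders are Wiberg bond orders in the IAO basis and charges are IAO charges.

Take the two pairs of atoms that must bond: how far apart do C4 and C6 stand, and O1 and N7, and at what energy? 50% into the stretch of the path in which the bonds change, the electronic energy at B3LYP-D3(BJ)/def2-SVP in the gas phase stands at 20.4 kcal/mol above the complex of the two partners; C4-C6 is 1.99 Å long (bond order 0.43), O1-N7 is 2.23 Å long (0.24).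

Where, along the change in C4-C6 and O1-N7, does the transition state lie? The transition state comes at 59% of the stretch of the path in which the bonds change. Its shape is exo: the cyanomethyl group on N7, the partner imine's nitrogen, points away from N3, the dipole's middle atom.

How high is that transition state, with C4-C6 and O1-N7 both forming? The calculation finds a 21.6 kcal/mol barrier in electronic energy above the complex of the two partners at B3LYP-D3(BJ)/def2-SVP in the gas phase. Beside it stands a 25.2 kcal/mol barrier in electronic energy above the complex of the two partners at ωB97M-V/def2-TZVP//B3LYP-D3(BJ)/def2-SVP in the gas phase.

A place on the stretch is one measure, so what has happened to the bond orders of C4-C6 and O1-N7 at that point? The two forming bonds have made 51% of their change in bond order at the transition state, on average: by that measure (under 40% early, over 60% late) it is central; where it lies on the way, in per cent of the stretch, is another measure. Along the path the bonds change in one stage.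

Near the close of the stretch, how far apart do O1 and N7 stand, and C4 and C6? 98% into the stretch of the path in which the bonds change, the electronic energy at B3LYP-D3(BJ)/def2-SVP in the gas phase stands at 15.3 kcal/mol above the complex of the two partners; C4-C6 is 1.58 Å long (bond order 0.93), O1-N7 is 1.65 Å long (0.77). The calculation gives a 13.5 kcal/mol reaction energy in electronic energy between the minima at the two ends of the path at B3LYP-D3(BJ)/def2-SVP in the gas phase.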